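`CC[N+:3](=[CH2:6])[O-:7].C/[N:1]=[CH:4]/CC(F)F`

Five atoms make the ring I have to follow: N3, C6, N1, C4, O7. I write the step out as drawn: `CC[N+:3](=[CH2:6])[O-:7].C/[N:1]=[CH:4]/CC(F)F>>CC[N:3]1[CH2:6][N:1](C)[C@@H:4](CC(F)F)[O:7]1`. As drawn, from left to right, this step is a 1,3-dipolar cycloaddition of a nitrone to an imine. I read the left side now. N3 carries the ethyl group, is doubly bonded to C6 and singly bonded to O7. C6 is a methylene end with two hydrogens. C6 and O7 are the two ends of the three-atom unit C6, N3, O7. N1 carries a methyl group and is doubly bonded to C4. C4 carries the difluoroethyl chain and one hydrogen. N1 and C4 are the two ends of that double bond. I read the right side next. N3 keeps its ethyl group and stays bonded to C6 and O7. N1 keeps its methyl group and stays bonded to C4. C6 now stands between N3 and N1. C4 now stands between N1 and O7, and it is a stereocentre in the product. Two bonds form: C6-N1 and O7-C4. I commit to that. C6-N3 drops to a single bond. N1-C4 drops to a single bond. No atom leaves; every atom of both partners stands in the product. The transition state is endo: the methyl group on N1 points to the side of N3. I want numbers now, and I fix my terms for them. Unless something else is named, an energy here is an electronic energy at B3LYP-D3(BJ)/def2-SVP in the gas phase, and a barrier is counted from the complex of the two partners. Bond orders are Wiberg bond orders in the IAO basis.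

My eyes go to C6 and N1, and to O7 and C4. 2% into the stretch of the path in which the bonds change, the electronic energy at B3LYP-D3(BJ)/def2-SVP in the gas phase stands at 3.5 kcal/mol above the complex of the two partners; C6-N1 is 2.55 Å long (bond order 0.07), O7-C4 is 2.51 Å long (0.07). Where does the transition state lie? The transition state comes at 45% of the stretch of the path in which the bonds change. How high does it stand? The climb comes out as a 12.6 kcal/mol barrier in electronic energy above the complex of the two partners at B3LYP-D3(BJ)/def2-SVP in the gas phase. Beside it stands a 14.8 kcal/mol barrier in electronic energy above the complex of the two partners at ωB97M-V/def2-TZVP//B3LYP-D3(BJ)/def2-SVP in the gas phase. Is that transition state early or late by its forming bonds? The two forming bonds have made 39% of their change in bond order at the transition state, on average: by that measure (under 40% early, over 60% late) it is early; where it lies on the way, in per cent of the stretch, is another measure. The path runs in one stage.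

I return to C6-N1 and O7-C4. 74% into the stretch of the path in which the bonds change, the electronic energy at B3LYP-D3(BJ)/def2-SVP in the gas phase stands at 1.6 kcal/mol above the complex of the two partners; C6-N1 is 1.52 Å long (bond order 0.90), O7-C4 is 1.94 Å long (0.56). I note that the point at 74% of that stretch is not the path's end: its energy stands 15.9 kcal/mol above the minimum at the product end of the path. The calculation gives a reaction energy of -14.3 kcal/mol in electronic energy between the minima at the two ends of the path at B3LYP-D3(BJ)/def2-SVP in the gas phase.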